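The diene `C[C:4](=[CH2:9])[C:5](F)=[CH2:1]` carries a fluorine on C5 and a methyl group on C4, its two inner carbons, and each of these carbons has a methylene end beside it: C1 next to C5 and C9 next to C4. The aldehyde `COC[CH:2]=[O:7]` has its carbonyl carbon C2 bonded to O7 and to a methoxymethyl arm. All four paths join these two molecules through two new bonds, one from a methylene end to C2 and one from the other methylene end to O7, and the reacting atoms form a ring of six atoms at the transition state. In every path C4-C5 rises to a double bond, while C1-C5, C4-C9 and C2-O7 each drop to a single bond. The fork lies in which end goes where. Paths 3 and 4 form C1-C2 and C9-O7, and both lead to `COC[C@H:2]1[CH2:1][C:5](F)=[C:4](C)[CH2:9][O:7]1`, where the ring carbon bearing fluorine stands next to the methylene attached to C2. Paths 1 and 2 form C9-C2 and C1-O7 and lead to `COC[C@H:2]1[CH2:9][C:4](C)=[C:5](F)[CH2:1][O:7]1` and `COC[C@@H:2]1[CH2:9][C:4](C)=[C:5](F)[CH2:1][O:7]1`, which are mirror images, and each of the two paths gives both; here the ring carbon bearing fluorine stands next to the methylene attached to O7. Each orientation comes in two shapes: paths 3 and 1 are endo, paths 4 and 2 are exo.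

The forecaster reasoned that the fluorine on C5 would push density onto C1 and that the methyl on C4 would do so more weakly at C9. It reasoned that the carbon-carbon bond would lead the carbon-oxygen bond, and that C1 should be the end to attack C2. The forecaster thought that paths 1 and 2 would bring the lone pairs of O7 and the fluorine close to each other, and that their carbon-carbon bond would form at the less activated end. The forecaster judged that the methoxymethyl arm would gain little in the endo shape, and that each exo path should lie slightly below its endo partner. The forecaster expected that the barriers would rise in the order path 4, path 3, path 2, path 1.

Unless something else is named, an energy here is an electronic energy at ωB97M-V/def2-TZVP on geometries from B3LYP-D3(BJ)/def2-SVP in the gas phase, and a barrier is counted from the separated molecules. The blind forecast that the barriers would rise in the order path 4, path 3, path 2 and path 1 does not hold: in rising order of the barrier in electronic energy above the separated molecules at ωB97M-V/def2-TZVP//B3LYP-D3(BJ)/def2-SVP in the gas phase: path 3, 21.7 kcal/mol; path 1, 23.8 kcal/mol; path 4, 24.9 kcal/mol; path 2, 26.1 kcal/mol.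

The bond orders are of Wiberg's kind, in the IAO basis and the charges are IAO charges, at B3LYP-D3(BJ)/def2-SVP. How far have the new bonds come at these saddle points? The transition state is central in all four paths. Paths 3 and 4 share one pair of forming bonds. C1-C2 has made 50% of its change in bond order at the transition state of path 3, and C9-O7 has made 33% of its change in bond order. C1-C2 has made 50% of its change in bond order at the transition state of path 4, while C9-O7 has made 31% of its change in bond order. Within this pair, at the transition state of path 3, C1-C2 is further along than C9-O7, and C1-C2 is further along than C9-O7 at the transition state of path 4. Paths 1 and 2 share the other pair of forming bonds. C9-C2 has made 51% of its change in bond order at the transition state of path 1, and C1-O7 has made 32% of its change in bond order. C9-C2 has made 50% of its change in bond order at the transition state of path 2, while C1-O7 has made 34% of its change in bond order. Within this second pair, at the transition state of path 1, C9-C2 is further along than C1-O7, and C9-C2 is further along than C1-O7 at the transition state of path 2.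

What do the reacting atoms carry at these points? The two methylene ends appear as C1 with a charge of -0.32 e at the transition state of path 3 and C9 with a charge of -0.14 e, and the carbonyl atoms as C2 with a charge of 0.17 e and O7 with a charge of -0.47 e. The exo partner has its methylene ends as C1 with a charge of -0.33 e at the transition state of path 4 and C9 with a charge of -0.14 e. In the other orientation the methylene ends appear as C9 with a charge of -0.28 e at the transition state of path 1 and C1 with a charge of -0.19 e. Its exo member has C9 with a charge of -0.28 e at the transition state of path 2 and C1 with a charge of -0.18 e, with the carbonyl atoms as C2 with a charge of 0.16 e and O7 with a charge of -0.46 e.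

Back to the energies. The four paths show a range of 4.4 kcal/mol between the lowest and the highest value of the barrier in electronic energy above the separated molecules at ωB97M-V/def2-TZVP//B3LYP-D3(BJ)/def2-SVP in the gas phase in the series. Between the two endo paths, the orientation is what changes: the barrier in electronic energy above the separated molecules at ωB97M-V/def2-TZVP//B3LYP-D3(BJ)/def2-SVP in the gas phase of path 1 lies 2.1 kcal/mol above that of path 3, and path 3 is favoured over path 1, of the paths computed. Paths 3 and 4 keep one orientation and differ in shape: the barrier in electronic energy above the separated molecules at ωB97M-V/def2-TZVP//B3LYP-D3(BJ)/def2-SVP in the gas phase of path 4 lies 3.2 kcal/mol above that of path 3. Beside these figures stands a barrier on path 3 of 16.0 kcal/mol in electronic energy above the separated molecules at B3LYP-D3(BJ)/def2-SVP in the gas phase. Next to it comes a barrier on path 1 of 17.9 kcal/mol in electronic energy above the separated molecules at B3LYP-D3(BJ)/def2-SVP in the gas phase.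

The products come next: in rising order of the reaction energy in electronic energy between the separate, relaxed molecules of the two sides at ωB97M-V/def2-TZVP//B3LYP-D3(BJ)/def2-SVP in the gas phase: path 3, -29.7 kcal/mol, and path 4, -29.7 kcal/mol, about the same; path 1, -28.3 kcal/mol, and path 2, -28.3 kcal/mol, about the same. Does the reaction energy go along with the barrier here?

Among the four paths, in three of the four pairs that differ in both, the lower barrier in electronic energy above the separated molecules at ωB97M-V/def2-TZVP//B3LYP-D3(BJ)/def2-SVP in the gas phase goes with the lower reaction energy between the separate, relaxed molecules of the two sides, in the other one with the higher; in two further pairs the barrier differs though the reaction energy does not.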